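`C[C:4](=O)[O:2]/[CH:6]=[CH:5]\[CH:1]=[N:8]\c1cc(F)cc(F)c1`

An acetyl group on O2 and a phenyl ring with two fluorine atoms on N8 stand at the two ends of the conjugated chain in `C[C:4](=O)[O:2]/[CH:6]=[CH:5]\[CH:1]=[N:8]\c1cc(F)cc(F)c1>>C[C:4](=O)[N:8](c1cc(F)cc(F)c1)/[CH:1]=[CH:5]\[CH:6]=[O:2]`. As drawn, from left to right, this step is a 1,5-shift of an acyl group from oxygen to nitrogen.

The reactant, `C[C:4](=O)[O:2]/[CH:6]=[CH:5]\[CH:1]=[N:8]\c1cc(F)cc(F)c1`, is an enol ester at one end and an imine at the other. Its oxygen O2 links the acetyl carbon C4 to C6, a carbon doubly bonded to C5, and a single bond joins C5 to C1, the carbon doubly bonded to N8. Beside its bond to O2, C4 bears a methyl group and a carbonyl oxygen. The two fluorine atoms of the ring on N8 stand meta to that nitrogen. C1, C5 and C6 carry one hydrogen each, and the chain has no further substituent.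

The product, `C[C:4](=O)[N:8](/[CH:1]=[CH:5]\[CH:6]=[O:2])c1cc(F)cc(F)c1`, is an amide at one end and an aldehyde at the other. On the product side N8-C4 is new, and N8 is now the amide nitrogen, bound to C4, to C1 and to the ring. O2-C4 is gone, and O2 is bound to C6 alone. C6-O2 rises to a double bond, the carbonyl of the aldehyde. C1-C5 rises to a double bond. N8-C1 drops to a single bond, and C5-C6 drops to a single bond.

Throughout this class one molecule becomes another; the two reaction energies told here are taken between the reactant and the product, each at its lowest located minimum, as the product side's energy less the reactant side's; energies, geometries and harmonic frequencies alike come from B3LYP-D3(BJ)/def2-SVP, gas phase; 298.15 K, every species an ideal gas at 1 atm. A correction of +1.1 kcal/mol leads from this step's reaction energy of -3.5 kcal/mol in electronic energy to -2.4 kcal/mol in free energy. By itself the entropy term is +0.8 kcal/mol: no molecule is gained or lost, so little free motion is traded for vibration or back; beside the entropy term stands +0.3 kcal/mol of zero-point energy and thermal enthalpy. Over 14,077 computed steps of every class in which one molecule becomes another (up to 26 non-hydrogen atoms), the median correction is 0.0 kcal/mol, four in five from -1.7 kcal/mol to +2.8 kcal/mol; without a class to go by, the estimate is the electronic reaction energy itself, give or take 2.8 kcal/mol. Among 156 counted steps of this class the median correction is +1.4 kcal/mol; +0.5 kcal/mol to +2.4 kcal/mol holds four in five; this step's own correction lies inside that range. With the class known, add 1.4 kcal/mol to a further step's electronic reaction energy to get the one in free energy, with a margin of 1.0 kcal/mol (how far that range reaches from its median); a margin here is on the correction alone, not on the reaction energy's own accuracy. On this step the coarser rule adds nothing: -3.5 kcal/mol against -2.4 kcal/mol computed, 1.1 kcal/mol apart, inside the coarser rule's margin of 2.8 kcal/mol. With the class's median instead, -3.5 kcal/mol plus 1.4 kcal/mol makes -2.1 kcal/mol, 0.3 kcal/mol away from the computed -2.4 kcal/mol, inside the class's margin of 1.0 kcal/mol; here the class's rule comes nearer.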